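`C1C[N+:3]([O-:7])=[CH:9]C1.C[C:1](C)=[CH:5]CC#N`

Five reacting atoms make up the ring in which the bonds change: C9, N3 and O7 in one partner, C1 and C5 in the other. Written out with these labels, the reaction is `C1C[N+:3]([O-:7])=[CH:9]C1.C[C:1](C)=[CH:5]CC#N>>C[C:1]1(C)[C@@H:9]2CCC[N:3]2[O:7][C@H:5]1CC#N`. As drawn, from left to right, this step is a 1,3-dipolar cycloaddition of a nitrone to an alkene.

In `[O-:7][N+:3]1=[CH:9]CCC1`, a five-membered ring, N3 carries a formal positive charge, O7 carries a formal negative charge, and C9 is doubly bonded to N3. In `C[C:1](C)=[CH:5]CC#N`, C1 bears two methyl groups and is doubly bonded to C5, while C5 bears the cyanomethyl group.

Two bonds form: C9-C1 and O7-C5. C9-N3 drops to a single bond, and C1-C5 drops to a single bond. In `C[C:1]1(C)[C@H:5](CC#N)[O:7][N:3]2CCC[C@H:9]21` the ring of C1, C5, O7, N3 and C9 is closed, and C9-N3 is shared by the two five-membered rings. C1 keeps both methyl groups, and C5 keeps the cyanomethyl group. N3 and O7 carry no formal charge in that structure, and the drawing fixes the configuration at C9 and at C5. The path in this calculation is the exo one, with the cyanomethyl group on C5 as the reference group.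

Now the path itself, and the conventions for its numbers. Throughout, energies are given in electronic energy at B3LYP-D3(BJ)/def2-SVP in the gas phase and a barrier is counted from the complex of the two partners, unless something else is named. Further, the bond orders are of Wiberg's kind, in the IAO basis.

How far apart are C9 and C1, and O7 and C5, on the rising part of the path? 25% of the way along the stretch of the path in which the bonds change, the electronic energy at B3LYP-D3(BJ)/def2-SVP in the gas phase lies 12.3 kcal/mol above the complex of the two partners; C9-C1 measures 2.45 Å (bond order 0.14), O7-C5 measures 2.27 Å (0.15).

Where does the transition state lie? The transition state lies at 50% of the stretch of the path in which the bonds change.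

How high does the energy stand at that transition state? The calculation arrives at a barrier that comes to 18.1 kcal/mol in electronic energy above the complex of the two partners at B3LYP-D3(BJ)/def2-SVP in the gas phase. The same transition state carries a barrier that comes to 21.3 kcal/mol in electronic energy above the complex of the two partners at ωB97M-V/def2-TZVP//B3LYP-D3(BJ)/def2-SVP in the gas phase.

How far have the two forming bonds come at the transition state? The two forming bonds have made 43% of their change in bond order at the transition state, on average: by that measure (under 40% early, over 60% late) it is central; where it lies on the way, in per cent of the stretch, is another measure.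

In the calculation, the path has a single stage.

And how do C9-C1 and O7-C5 stand beyond the barrier? 99% of the way along the stretch of the path in which the bonds change, the electronic energy at B3LYP-D3(BJ)/def2-SVP in the gas phase lies 10.5 kcal/mol below the complex of the two partners; C9-C1 measures 1.61 Å (bond order 0.92), O7-C5 measures 1.50 Å (0.91). The path goes on beyond the point at 99% of that stretch: the energy there is still 5.9 kcal/mol above the minimum at the product end of the path. The step as a whole has a reaction energy that comes to -16.4 kcal/mol in electronic energy between the minima at the two ends of the path at B3LYP-D3(BJ)/def2-SVP in the gas phase.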